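The bonds that have to be made and broken can be read off the reaction as drawn: `O=c1o[cH:7][cH:5][cH:3][cH:4]1.COC(=O)[C:1](OC(C)=O)=[CH2:9]>>COC(=O)[C@@:1]1(OC(C)=O)[C@H:4]2C(=O)O[C@H:7]([CH:5]=[CH:3]2)[CH2:9]1`. As drawn, from left to right, this step is a Diels-Alder reaction of a 2-pyrone with an alkene.

The pyrone `O=c1[cH:4][cH:3][cH:5][cH:7]o1` is a six-membered ring of five carbons and one oxygen. Its carbonyl carbon carries no label and stands between the ring oxygen and C4. Going round from C4, the ring runs through C3 and C5 to C7, and C7 is bonded to the ring oxygen. Each of these four labelled carbons bears one hydrogen. The alkene `[CH2:9]=[C:1](OC(C)=O)C(=O)OC` has its double bond at C1-C9. C9 is a methylene end with two hydrogens. C1 bears no hydrogen and carries two groups: a methyl ester group, bonded through its carbonyl carbon, and an acetate group, bonded through oxygen.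

Two new bonds are needed. C4-C1 forms between the ring carbon next to the carbonyl and the substituted alkene carbon. C7-C9 forms between the ring carbon next to the ring oxygen and the methylene end. Four bonds change their order: C4-C3 drops to a single bond, C5-C7 drops to a single bond, C1-C9 drops to a single bond, and C3-C5 rises to a double bond.

The product `COC(=O)[C@:1]1(OC(C)=O)[CH2:9][C@H:7]2[CH:5]=[CH:3][C@@H:4]1C(=O)O2` has a new six-membered carbon ring made of C1, C4, C3, C5, C7 and C9, and the ring ester now bridges C4 and C7. C1 bears C4, C9, the methyl ester group and the acetate group. C4 keeps its hydrogen and the carbonyl carbon, C7 keeps its hydrogen and the ring oxygen, and C9 is a methylene bonded to C1 and C7.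

Gas phase, electronic energies, barriers from the separated molecules; the geometries come from B3LYP-D3(BJ)/def2-SVP. Between B3LYP-D3(BJ)/def2-SVP and B3LYP-D3(BJ)/def2-TZVP this step's barrier moves by +5.1 kcal/mol: from 13.6 kcal/mol to 18.7 kcal/mol. Over 31 steps of the class, computed alike, that change has a median of +4.9 kcal/mol; its middle eight tenths run from +4.1 kcal/mol to +6.2 kcal/mol: this step lies inside that span. A next step of this class computed alike: its barrier at B3LYP-D3(BJ)/def2-SVP plus the class's median, give or take 1.3 kcal/mol, is what to expect at B3LYP-D3(BJ)/def2-TZVP: it held in eight of ten or more of these steps. Tried on this step: 18.5 kcal/mol expected, 18.7 kcal/mol found at B3LYP-D3(BJ)/def2-TZVP: off by 0.2 kcal/mol, inside the allowance.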